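`C[N+:3](C)([CH2:6][CH3:5])[CH-:4][c:2]1ccc(C#N)cc1`

H5-C4 has to be made, and H5-C5 and C6-N3 have to be broken, in the step `C[N+:3](C)([CH2:6][CH3:5])[CH-:4][c:2]1ccc(C#N)cc1>>[CH2:5]=[CH2:6].C[N:3](C)[CH2:4][c:2]1ccc(C#N)cc1`.

As drawn, from left to right, this step is an alpha',beta elimination of a free ammonium ylide over five centres, the ylide carbon taking the beta hydrogen, giving an alkene and a tertiary amine.

What is the molecule on the left? It is `[CH3:5][CH2:6][N+:3](C)(C)[CH-:4][c:2]1ccc(C#N)cc1`, a neutral ylide with a formal positive charge on N3 and a formal negative charge on C4, the two atoms being directly bonded. N3 carries two methyl groups beside an ethyl group, whose methylene carbon C6 is the one bonded to N3 and whose methyl carbon C5 holds H5. C4 has one hydrogen and is attached at C2 to a benzene ring with a cyano group para to C2.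

What stands on the right? There are two molecules: ethene `[CH2:5]=[CH2:6]`, made up of C5 and C6, and the tertiary amine `CN(C)Cc1ccc(C#N)cc1`, which holds all the other heavy atoms.

What becomes of H5? H5-C5 breaks and H5-C4 forms. C4 has two hydrogens on the right, and C5 has two.

What becomes of N3? C6-N3 breaks. N3 is a neutral amine nitrogen with three bonds on the right, and C4 is a neutral carbon: both formal charges are gone.

What joins C5 and C6? C5-C6, a single bond on the left, rises to a double bond.

Throughout this class one molecule becomes two; for both reaction energies the reactant side's energy is taken off the product side's: a difference between the separate, relaxed molecules of the two sides; energies, geometries and harmonic frequencies alike come from B3LYP-D3(BJ)/def2-SVP, gas phase; each species counts as an ideal gas at 1 atm, 298.15 K.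

In electronic energy the reaction energy is -20.1 kcal/mol, in free energy -35.0 kcal/mol: this step's correction comes to -14.9 kcal/mol.

One molecule ends as two, so vibration has turned into free motion: the entropy term alone comes to -12.0 kcal/mol; the rest of the correction, -2.9 kcal/mol, is zero-point energy and thermal enthalpy.

Taking every class together, over 8,144 computed steps in which one molecule becomes two, none larger than 24 non-hydrogen atoms, the corrections have their median at -15.1 kcal/mol; -17.1 kcal/mol to -13.3 kcal/mol holds four in five; so a step of no known class is estimated by its electronic reaction energy less 15.1 kcal/mol, with 2.0 kcal/mol as the margin. That margin comes from the steps counted, most of which lose a small molecule, and does not hold for every class: many steps that split a molecule take off about 18 kcal/mol.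

Set apart as this class, 34 counted steps show a median correction of -14.8 kcal/mol, with -15.4 kcal/mol to -14.6 kcal/mol for four in five; the step told here stands inside that range.

The finer rule puts the reaction energy in free energy of a further step of the class at its electronic reaction energy less 14.8 kcal/mol, margin 0.6 kcal/mol (how far that range reaches from its median); such a margin covers the correction alone and says nothing of how accurate either reaction energy is.

This step by the coarser rule: -35.2 kcal/mol, against -35.0 kcal/mol from the calculation, a gap of 0.2 kcal/mol, inside that rule's margin of 2.0 kcal/mol.

By the class's median, -20.1 kcal/mol less 14.8 kcal/mol, the estimate for this step is -34.9 kcal/mol: a gap of 0.1 kcal/mol to the computed -35.0 kcal/mol, inside the class's margin of 0.6 kcal/mol; here the class's rule comes nearer.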